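The bonds to be made in `FC(F)(F)c1ccc([C:5]#[CH:4])cc1.C[B:6](C)[Cl:2]>>C[B:6](C)/[C:5](c1ccc(C(F)(F)F)cc1)=[CH:4]\[Cl:2]` are C5-B6 and C4-Cl2, and the bond to be broken is B6-Cl2. The step drawn here, read from left to right, is a haloboration of an alkyne, boron and the halogen adding to one side over four centres.

The alkyne partner, `[CH:4]#[C:5]c1ccc(C(F)(F)F)cc1`, is a benzene ring with two groups para to each other: the trifluoromethyl group and an ethynyl group. Within the ethynyl group, C5 is the carbon bonded to the ring and C4 is the terminal carbon, which bears one hydrogen. Each of these two carbons has two neighbours as drawn on the left-hand side. The boron partner, `C[B:6](C)[Cl:2]`, is chlorodimethylborane: B6 bears two methyl groups and Cl2, and neither atom carries a formal charge. The right-hand side holds one molecule, `CB(C)/C(=C\Cl)c1ccc(C(F)(F)F)cc1`, which contains every atom of the two partners.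

The new C5-B6 bond places the dimethylboryl group on the carbon that bears the ring. Cl2 passes from B6 to C4, and the new C4-Cl2 bond places the chlorine on the terminal carbon. C5-C4, a triple bond in the alkyne, drops to a double bond. In the product, C5 has three neighbours: B6, the ring carbon and C4. C4 also has three: C5, Cl2 and hydrogen. B6 has three carbon neighbours, namely C5 and the two methyl carbons. As drawn, B6 and Cl2 stand cis to each other across the C5-C4 double bond, and the ring stands cis to the hydrogen on C4.

Both levels are run on one set of geometries, from B3LYP-D3(BJ)/def2-SVP; each reaction energy is taken between the separate, relaxed molecules of the two sides; electronic energies in the gas phase are used throughout. This step's reaction energy is -12.5 kcal/mol at B3LYP-D3(BJ)/def2-SVP and -9.5 kcal/mol at B3LYP-D3(BJ)/def2-TZVP; that is a shift of +3.0 kcal/mol. Among the 62 steps counted for this class, the shift has its median at +3.1 kcal/mol; +2.4 kcal/mol to +4.0 kcal/mol holds eight of ten; this step is among those counted and lies inside that span. On a further step of the class, its reaction energy at B3LYP-D3(BJ)/def2-SVP plus 3.1 kcal/mol stands for the one at B3LYP-D3(BJ)/def2-TZVP, allowing 0.9 kcal/mol (how far that span reaches from its median); what the margin covers is the shift's spread among the counted steps, not the error of either level. For this step the rule yields -12.5 kcal/mol plus 3.1 kcal/mol, that is -9.4 kcal/mol; the calculation at B3LYP-D3(BJ)/def2-TZVP has -9.5 kcal/mol; the two values lie 0.1 kcal/mol apart, inside the margin.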